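Notes to self, starting from the drawing: `C[N+:8]([B-:1](F)(F)[CH2:4][C:6](c1ccc(C#N)cc1)=[CH2:3])=[CH2:5]>>C[N:8]([B:1](F)F)[CH2:5][CH2:3][C:6](c1ccc(C#N)cc1)=[CH2:4]`. On the left, B1 carries two fluorine atoms, the methylene C4 and N8, with a formal minus charge on B1 and a formal plus charge on N8. N8 carries a methyl group and is double-bonded to the methylene end C5. C4 is joined to C6, which bears a phenyl ring with a cyano group para to C6 and is double-bonded to the methylene end C3. On the right both formal charges are gone. C3-C5 is a new bond and C4-B1 is lost. C6-C4 rises to a double bond, while C3-C6 and N8-C5 each drop to a single bond. The step drawn here, read from left to right, is a transfer of the allyl group from boron to the imine carbon within the adduct of an allylborane with an imine, over a ring of six, giving an aminoborane. At the saddle point the reacting atoms form a ring of six atoms, a boat.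

The saddle point and the minima on both sides were optimised at B3LYP-D3(BJ)/def2-SVP, and every other level is a single point on those geometries. How high is the barrier, and what is the reaction energy? What follows is electronic energy at B3LYP-D3(BJ)/def2-SVP in the gas phase, with each barrier counted from the reactant at its lowest located minimum, wherever nothing else is named. The calculation gives a 13.0 kcal/mol barrier above the reactant at its lowest located minimum, in electronic energy at B3LYP-D3(BJ)/def2-SVP in the gas phase. For the whole step there is a reaction energy of -23.9 kcal/mol between the reactant and the product, each at its lowest located minimum, in electronic energy at B3LYP-D3(BJ)/def2-SVP in the gas phase.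

How far do these numbers differ from level to level? Start with the other basis sets under the same functional. One single point comes out with a 12.6 kcal/mol barrier above the reactant at its lowest located minimum, in electronic energy at B3LYP-D3(BJ)/6-31G(d)//B3LYP-D3(BJ)/def2-SVP in the gas phase. The step there carries a reaction energy of -24.4 kcal/mol between the reactant and the product, each at its lowest located minimum, in electronic energy at B3LYP-D3(BJ)/6-31G(d)//B3LYP-D3(BJ)/def2-SVP in the gas phase. With B3LYP-D3(BJ)/def2-SVP as the reference, B3LYP-D3(BJ)/6-31G(d)//B3LYP-D3(BJ)/def2-SVP moves the barrier, counted from the reactant at its lowest located minimum, by no more than 0.4 kcal/mol, in electronic energy in the gas phase: the two values count as about the same.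

And the second basis set? Here the saddle point stands at a 14.2 kcal/mol barrier above the reactant at its lowest located minimum, in electronic energy at B3LYP-D3(BJ)/def2-TZVP//B3LYP-D3(BJ)/def2-SVP in the gas phase. The step comes with a reaction energy of -23.1 kcal/mol between the reactant and the product, each at its lowest located minimum, in electronic energy at B3LYP-D3(BJ)/def2-TZVP//B3LYP-D3(BJ)/def2-SVP in the gas phase. With B3LYP-D3(BJ)/def2-SVP as the reference, B3LYP-D3(BJ)/def2-TZVP//B3LYP-D3(BJ)/def2-SVP gives a barrier, counted from the reactant at its lowest located minimum, that is 1.2 kcal/mol higher, in electronic energy in the gas phase.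

Now another functional on that same basis set, which brings an 11.7 kcal/mol barrier above the reactant at its lowest located minimum, in electronic energy at PBE0-D3(BJ)/def2-TZVP//B3LYP-D3(BJ)/def2-SVP in the gas phase. Beside it stands a reaction energy of -25.1 kcal/mol between the reactant and the product, each at its lowest located minimum, in electronic energy at PBE0-D3(BJ)/def2-TZVP//B3LYP-D3(BJ)/def2-SVP in the gas phase. With B3LYP-D3(BJ)/def2-SVP as the reference, PBE0-D3(BJ)/def2-TZVP//B3LYP-D3(BJ)/def2-SVP gives a barrier, counted from the reactant at its lowest located minimum, that is 1.3 kcal/mol lower, in electronic energy in the gas phase.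

Last, functional and basis set both change, with a 17.4 kcal/mol barrier above the reactant at its lowest located minimum, in electronic energy at ωB97X-D/6-311+G(d,p)//B3LYP-D3(BJ)/def2-SVP in the gas phase. The two minima are separated by a reaction energy of -24.1 kcal/mol between the reactant and the product, each at its lowest located minimum, in electronic energy at ωB97X-D/6-311+G(d,p)//B3LYP-D3(BJ)/def2-SVP in the gas phase. With B3LYP-D3(BJ)/def2-SVP as the reference, ωB97X-D/6-311+G(d,p)//B3LYP-D3(BJ)/def2-SVP gives a barrier, counted from the reactant at its lowest located minimum, that is 4.4 kcal/mol higher, in electronic energy in the gas phase.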